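`C/[C:7](=[CH:1]/[C:5](C(F)(F)F)=[O:9])[O:3][C:8](=O)c1ccc(Br)cc1`

O9-C8 has to form and O3-C8 has to break in this reaction: `C/[C:7](=[CH:1]/[C:5](C(F)(F)F)=[O:9])[O:3][C:8](=O)c1ccc(Br)cc1>>C[C:7](/[CH:1]=[C:5](/C(F)(F)F)[O:9][C:8](=O)c1ccc(Br)cc1)=[O:3]`. The step drawn here, read from left to right, is a 1,5-shift of an acyl group between the two oxygens of an enol ester of a 1,3-dicarbonyl compound.

What is the reactant, then? Read it from the methyl group. That methyl group sits on C7, and C7 also carries O3 and a double bond to C1. C1 bears one hydrogen and a single bond to C5. C5 is a ketone carbon: it has a double bond to O9 and carries the trifluoromethyl group. O3 is the ester oxygen of the enol ester, joined by a single bond to C8. And what do you find on C8? You find a carbonyl oxygen, which stays a carbonyl oxygen on both sides of the arrow, and a benzene ring with a bromine atom para to C8. Across the C7-C1 double bond, as drawn, O3 and C5 stand cis, and the methyl group stands trans to C5.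

Where does the acyl group go? C8 starts on O3 and ends on O9, and it keeps its carbonyl oxygen and its ring. How does the chain between the two oxygens answer? In the same step, C1-C5 rises to a double bond, C7-O3 rises to a double bond, O9-C5 drops to a single bond and C1-C7 drops to a single bond. In the product, C7 is a ketone carbon bearing the methyl group, and C5 is an enol ester carbon bearing the trifluoromethyl group and O9. Across the new C1-C5 double bond, as drawn, C7 and O9 stand cis.

Both barriers are electronic energies in the gas phase, counted from the reactant at its lowest located minimum, on geometries from B3LYP-D3(BJ)/def2-SVP. This step's barrier is 16.4 kcal/mol at B3LYP/def2-SVP and 16.0 kcal/mol at B3LYP-D3(BJ)/def2-SVP: it moves by -0.4 kcal/mol. Its class, 208 steps computed alike, has a median of -0.1 kcal/mol for that change, with eight of ten from -1.8 kcal/mol to +0.3 kcal/mol: this step lies inside that span. The class's median move, -0.1 kcal/mol, is small: what counts on a next step of this class computed alike is the allowance: the barrier at B3LYP/def2-SVP with the median added came within 1.7 kcal/mol of the barrier at B3LYP-D3(BJ)/def2-SVP in eight of ten or more of these steps. This step's own sum, 16.3 kcal/mol, misses its barrier at B3LYP-D3(BJ)/def2-SVP by 0.3 kcal/mol: within the allowance; without the median added the miss is 0.4 kcal/mol; this step is one of the 208 steps counted.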